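A: Take the bonds in `c1(c(c(ccc1)Cl)-c1noc(c1C(N(C[CH:6]=[CH2:8])c1[c:1]cc(nc1Sc1ccccc1)Sc1ccccc1)=O)C)F>>[c:1]12[CH2:8][CH:6]CN(c1c(Sc1ccccc1)nc(c2)Sc1ccccc1)C(=O)c1c(noc1C)-c1c(cccc1F)Cl`. C8-C1 forms, and C8-C6 becomes single. No bond breaks as drawn.

B: What sits around those atoms?

A: C1 is the radical carbon of the pyridine ring. One neighbour bears a hydrogen; the other bears the amide nitrogen. That nitrogen carries the allyl group, with C6 as its inner alkene carbon and C8 as its terminal one. Two phenylthio groups stand on the pyridine ring, and the amide carbonyl bears an isoxazole ring.

B: What kind of step is this?

A: In kind, the step is a closure of a six-membered ring by an aryl radical onto an allyl group.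

B: Which carbon carries the radical in the product?

A: C6, as drawn.

B: How long is the forming bond at the transition state, and what has happened to the alkene bond there?

A: The transition state shows C8-C1 at 2.34 Å in the transition state and C8-C6 measuring 1.34 Å in the transition structure.

B: What are the values for C8-C6 on the two sides of it?

A: We have C8-C6 measuring 1.32 Å at the start of the path and C8-C6 measuring 1.49 Å at the product end. The new ring bond appears with a C8-C1 length of 1.51 Å at the product end.

B: How high does the barrier lie?

A: Behind both geometries and energies stands a neural network potential named OrbMol v2. For the energies, gas-phase free energy (298 K, 1 atm, Grimme's treatment of low modes) is meant, counted from the starting minimum. The computation yields a barrier that comes to 3.4 kcal/mol. The path started from one starting conformer.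

B: Where does the step finish?

A: This step has a reaction energy of -39.0 kcal/mol between the two end minima. The potential imitates ωB97M-V in def2-TZVPD.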